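Student: Which bonds change when these two molecules join, and in what order?

Tutor: Take the drawn step, `O=[C:8]=[C:4](F)F.CN(C)C(=O)[C:9]#[CH:1]>>CN(C)C(=O)[C:9]1=[CH:1][C:4](F)(F)[C:8]1=O`, and name its bonds: C4-C1 and C8-C9 form. No bond breaks outright, but C4-C8 drops to a single bond and C9-C1 drops to a double bond. The step drawn here, read from left to right, is a [2+2] cycloaddition of a ketene with an alkyne to a cyclobutenone. Partner A is `O=[C:8]=[C:4](F)F`, which bears C4 and C8, and partner B is `[CH:1]#[C:9]C(=O)N(C)C`, which bears C1 and C9. C4 carries two fluorine atoms and C8 carries the oxygen, while C9 carries the dimethylamide group and C1 carries a hydrogen. C4 is joined to C8 and C1 to C9, so the two new bonds close a four-membered ring.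

That drawing leaves your question open. How close have the reacting carbons come at the transition state, and has one new bond come further than the other? The optimised structure has C4-C1 at 2.73 Å and C8-C9 at 1.94 Å at the transition state. To gauge progress along the path, note that charges are IAO charges and bond orders are Wiberg bond orders in the IAO basis, at B3LYP-D3(BJ)/def2-SVP. On that measure, C8-C9 stands at 35% of its change in bond order at the transition state, while C4-C1 stands at 11% of its change in bond order. Of the drawn multiple bonds, the saddle point shows C4-C8 with a bond order of 1.45 and C9-C1 with a bond order of 2.44.

So what is the order of events? Along the path C4-C1 lags behind C8-C9. Does an intermediate appear on the way? The path runs in two stages through a single transition state, with no minimum between them. And where does the saddle point lie between the two ends? The transition state is early.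

Which partner supplies electrons as the two carbons meet? In the calculation, partner B has given up 0.18 e of charge at the transition state, and partner A has taken up 0.18 e of charge at the transition state.

Now you can ask how high the climb is. For the energies, here the level is ωB97M-V/def2-TZVP//B3LYP-D3(BJ)/def2-SVP in the gas phase, energies are told in electronic energy and a barrier is measured from the separated molecules, save where something else is named. The calculation gives a barrier that comes to 9.5 kcal/mol above the separated molecules, in electronic energy at ωB97M-V/def2-TZVP//B3LYP-D3(BJ)/def2-SVP in the gas phase.

What does it cost to bend each partner into shape? Here the electronic distortion energy of partner B at B3LYP-D3(BJ)/def2-SVP in the gas phase, 3.0 kcal/mol, is smaller than that of partner A, 15.4 kcal/mol. The full balance at the lower level of the pair reads like this in the computed terms: the 15.4 kcal/mol of electronic energy to distort partner A, the 3.0 kcal/mol of electronic energy to distort partner B and the electronic interaction energy of -13.8 kcal/mol between them add up to the barrier of 4.6 kcal/mol in electronic energy above the separated molecules at B3LYP-D3(BJ)/def2-SVP in the gas phase.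

Finally, where does the step end? The cyclobutenone product closes the path with a -72.8 kcal/mol reaction energy between the separate, relaxed molecules of the two sides, in electronic energy at ωB97M-V/def2-TZVP//B3LYP-D3(BJ)/def2-SVP in the gas phase.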